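Student: In `C[C:5]#[N+:9][N-:7][C:6](c1ccccc1F)=[CH2:2]>>C[C:5]1=[N:9][N:7]=[C:6](c2ccccc2F)[CH2:2]1`, which bonds have to be made and which have to be broken?

Tutor: C5-C2 has to be made, and that is the new bond. Neither pair of atoms comes apart in the other changes: C5-N9 drops to a double bond, C6-C2 drops to a single bond, and N7-C6 rises to a double bond. As drawn, from left to right, this step is a 1,5-electrocyclisation of an N-vinyl nitrile imine.

Now let us read each side slowly. The reactant is an open chain. C5 carries a methyl group and a triple bond to N9, which bears a formal positive charge. N9 is singly bonded to N7, which bears a formal negative charge, and N7 is singly bonded to C6. C6 carries an ortho-fluorophenyl group, with the fluorine on the ring carbon next to the one bonded to C6, and C2 is a methylene end with two hydrogens. The product is a neutral molecule with no formal charges on N7 or N9. The two carbons at the ends of the reacting chain are joined, so a five-membered ring closes from C5, N9, N7, C6 and C2. C2 is the ring's methylene carbon, bonded to both C5 and C6.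

The comparison is of electronic energies in the gas phase; each reaction energy is taken between the reactant and the product, each at its lowest located minimum; the geometries come from B3LYP-D3(BJ)/def2-SVP and stay the same at both levels. This step's reaction energy is -43.2 kcal/mol at B3LYP-D3(BJ)/def2-SVP and -53.9 kcal/mol at ωB97M-V/def2-TZVP: the reaction energy shifts by -10.7 kcal/mol. In this class, with 133 steps counted, the shift has a median of -11.2 kcal/mol, eight of ten from -12.4 kcal/mol to -10.3 kcal/mol; this step is among those counted and lies inside that span. For a further step of this class, the class's rule gives that step's reaction energy at ωB97M-V/def2-TZVP as the one at B3LYP-D3(BJ)/def2-SVP less 11.2 kcal/mol, give or take 1.2 kcal/mol, as far as that span reaches from the median; what the margin covers is the shift's spread among the counted steps, not the error of either level. For this step the rule yields -43.2 kcal/mol less 11.2 kcal/mol, that is -54.4 kcal/mol, where ωB97M-V/def2-TZVP gives -53.9 kcal/mol, a gap of 0.5 kcal/mol, inside the margin.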